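In `N=[C:1]=[CH:2][CH3:6]>>[H]/N=[CH:1]\[CH:2]=[CH2:6]`, the bond to be made is C1-H6 and the bond to be broken is C6-H6. Sorted by what happens to the bonds, this step stands with steps that start from one molecule, from a public data set, recomputed at one level, in which likewise a carbon-hydrogen bond forms, a carbon-hydrogen bond breaks, a carbon-carbon single bond becomes a double bond and a carbon-carbon double bond becomes a single bond. For the class it counts which bonds change and which of them share an atom, nothing else in the molecule; no member has more than 8 non-hydrogen atoms. The reactant is a ketenimine: nitrogen, C1 and C2 stand in a row, joined by two cumulated double bonds, and the nitrogen bears one hydrogen. C1 is the central atom of that cumulene and bears no hydrogen. C2 bears one hydrogen and a methyl group, whose carbon is C6, and H6 is one of the three hydrogens on C6. The carbon chain runs C1, C2, C6, so H6 leaves one end of the chain and ends up on the other, with C2 lying between the two carbons that share it. At the saddle point, the reacting atoms C1, C2, C6 and H6 form a ring of four atoms. C1-C2 drops to a single bond, and C2-C6 rises to a double bond. The product is an unsaturated imine, new at both ends of its carbon chain: C1 now bears the former H6, and C6, with two hydrogens left, is a methylene end. Measured from the minimum at the reactant end of the path, the two barriers share one level, B3LYP-D3(BJ)/def2-SVP in the gas phase, which also gave geometries and harmonic frequencies; in this class one molecule passes through the saddle point. The zero-point energy is the vibrational energy left at absolute zero; the saddle point's share less the starting point's is added to the electronic barrier. This step's barrier is 76.4 kcal/mol in electronic energy and 73.0 kcal/mol with zero-point energy: a correction of -3.4 kcal/mol. The class is counted over 194 steps: their median correction is -4.1 kcal/mol, and four in five of them fall between -4.6 kcal/mol and -3.4 kcal/mol; the step told here lies at the upper end of that range. The rule to carry over: electronic barrier less 4.1 kcal/mol gives the barrier with zero-point energy, within 0.7 kcal/mol for at least four in five counted steps. Checked on this step itself: 72.3 kcal/mol from the rule, 73.0 kcal/mol from the calculation, a distance of 0.7 kcal/mol, inside the margin.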